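Notes to self on the four-centre addition `C[CH2:7][O:6]N.N/[CH:9]=[CH:3]\N>>C[CH2:7][CH:9](N)[CH:3](N)[O:6]N`. What the forecaster could see: the two drawn molecules, the product, the bonds that change, and the method. What it could not see: any energy, any length, any bond order from the calculation.

Reading the drawing: partner A is `C[CH2:7][O:6]N`, which bears O6 and C7, and partner B is `N/[CH:9]=[CH:3]\N`, which bears C3 and C9. C7-O6 breaks, C7-C9 forms, O6-C3 forms, and C3-C9 drops to a single bond. The reacting atoms C7, C9, C3 and O6 make a ring of four atoms at the transition state.

Now the forecast, kept short. The forecaster reasoned that splitting a carbon-oxygen single bond across an alkene in a four-centre array should be costly, since it expected poor orbital overlap there. It reasoned that this bond would have to be largely broken while neither new bond was yet well made. The forecaster thought the two amino groups on the alkene would help, in that C9 could attack C7 in a displacement-like way. It expected positive character at C3 to be steadied by its own amino group and then caught by the departing oxygen. The forecaster judged that the nitrogen on O6 would make that oxygen a reasonable leaving partner. It concluded that these helps should pull the barrier down from the extreme, but that the barrier would still be high. For the geometry, the forecaster expected C7-C9 to be the tighter of the two new contacts, since it pictured the enamine carbon starting the displacement. It expected O6-C3 to sit a little longer. The forecaster thought the cost of giving up the alkene and the push from the amino groups would balance, so it expected a central transition state.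

On to the computed saddle point, geometry to begin with. The optimised structure has C7-C9 at 2.25 Å at the transition state. The forecast of 2.15 Å for C7-C9 was 0.10 Å too short, which counts as a hit. The oxygen contact comes next, with O6-C3 at 2.13 Å. For this second contact, the forecast of 2.20 Å for O6-C3 was 0.07 Å too long, which counts as a hit. The guess on the order of the two lengths did not hold, though: the shorter new contact is O6-C3, not C7-C9. The breaking bond stands as C7-O6 at 2.08 Å, against C7-O6 at 1.43 Å at the reactant end of the path.

A convention is needed for how far each bond has come: charges are IAO charges and bond orders are Wiberg bond orders in the IAO basis, at B3LYP-D3(BJ)/def2-SVP. In those terms C7-O6 has made 58% of its change in bond order at the transition state, and C7-C9 has made 43% of its change in bond order. Also, O6-C3 has made 29% of its change in bond order. Over the set, on average the three forming and breaking bonds stand at 43% of their change in bond order. As to where the saddle point lies on the path: the blind forecast that the transition state would be central holds: the saddle point is central.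

Energies now, with the convention up front: energies are given in electronic energy at M06-2X/def2-TZVP//B3LYP-D3(BJ)/def2-SVP in the gas phase, unless something else is named, and a barrier is counted from the separated molecules. Splitting the cost between the fragments, the 69.2 kcal/mol of electronic energy to distort partner A, the 6.3 kcal/mol of electronic energy to distort partner B and the electronic interaction energy of -10.3 kcal/mol between them add up to the barrier of 65.2 kcal/mol in electronic energy above the separated molecules at B3LYP-D3(BJ)/def2-SVP in the gas phase. The climb itself comes out as a barrier in electronic energy above the separated molecules at M06-2X/def2-TZVP//B3LYP-D3(BJ)/def2-SVP in the gas phase that comes to 78.2 kcal/mol. Set against that number, the blind forecast of 48.0 kcal/mol for the barrier in electronic energy above the separated molecules at M06-2X/def2-TZVP//B3LYP-D3(BJ)/def2-SVP in the gas phase was 30.2 kcal/mol too low.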